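First reaction, as drawn: `C/[C:3](O/[CH:14]=[N:2]/N)=[CH:5]/[OH:4]>>C[C:3]1([CH:5]=[O:4])O[CH:14]1[NH:2]N`. Second reaction, as drawn: `[H]/[O+:11]=[C-:12]/[CH:8](C)/[C:6](C)=C/N>>C[C:6](=C\N)/[C:12]([OH:11])=[CH:8]\C`.

Start with the first reaction and walk along what goes in, one molecule, `C/[C:3](O/[CH:14]=[N:2]/N)=[CH:5]/[OH:4]`. A methyl group sits on C3. C3 is double-bonded to C5, and C5 carries O4, which holds H4: a hydroxyl group on a carbon-carbon double bond, an enol. C3 also carries an oxygen with no label. That oxygen is bonded to C14, a carbon with one hydrogen, and C14 is double-bonded to N2. N2 carries an amino group. Count the heavy atoms: four carbons, two oxygens, two nitrogens, eight in all, and no ring anywhere. Every atom is neutral as drawn. The hydrogen H4 stands at one end of the molecule and N2 at the other, with the unlabelled oxygen between C3 and C14.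

Now what comes out, `C[C:3]1([CH:5]=[O:4])O[CH:14]1[NH:2]N`. C3, C14 and the unlabelled oxygen make a three-membered ring. C3 keeps its methyl group and now carries C5 as an aldehyde carbon, with O4 double-bonded to it. The former H4 now sits on N2, and N2 still holds the amino group and stays bonded to C14. Bond by bond: C3-C14 forms, N2-H4 forms, O4-H4 breaks. C3-C5 drops to a single bond, C5-O4 rises to a double bond and C14-N2 drops to a single bond. That makes two bonds formed, one broken and three changing order. At the transition state the reacting atoms form a ring of six atoms: C3, C5, O4, H4, N2 and C14. The enol and the carbon-nitrogen double bond have gone; new at the end are the three-membered ring, the aldehyde group and a hydrogen on N2.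

Each barrier is counted from the minimum at the reactant end of the path; all stand at ωB97M-V/def2-TZVP on geometries from B3LYP-D3(BJ)/def2-SVP in the gas phase. Temperature 298.15 K; zero-point and thermal terms from a frequency calculation at B3LYP-D3(BJ)/def2-SVP. The first reaction's barrier in kcal/mol: electronic energy 25.6; with zero-point energy 22.9; enthalpy 22.5; free energy (harmonic, 1 atm) 23.8; free energy (low modes after Grimme, 1 M) 23.4.

Second reaction now. Again one molecule goes in, `[H]/[O+:11]=[C-:12]/[CH:8](C)/[C:6](C)=C/N`. The place to look at is C12: the drawing gives it a negative formal charge and a double bond to O11, and O11 carries a positive formal charge and a hydrogen. C12 has one carbon neighbour, C8. C8 carries a hydrogen and a methyl group and is bonded to C6. C6 carries a methyl group of its own and stands in a carbon-carbon double bond to an unlabelled carbon, which holds a hydrogen and an amino group. The heavy atoms again come to eight: six carbons, one oxygen, one nitrogen. There is no ring here either.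

What comes out is `C[C:6](=C\N)/[C:12]([OH:11])=[CH:8]\C`, with both formal charges gone. C6 now sits on C12, and C8 keeps its hydrogen and its methyl group and stays bonded to C12. O11 is now a hydroxyl oxygen on C12, with its hydrogen still in place. The amino-bearing double bond travels with C6, and so does the methyl group on C6. Bond by bond: C12-C6 forms and C6-C8 breaks. C12-O11 drops to a single bond and C12-C8 rises to a double bond. That makes one bond formed, one broken and two changing order. Every hydrogen stays on the atom that held it at the start; what moves is C6 with all it carries, from C8 to the neighbouring C12. At the transition state C6, C8 and C12 form a ring, three of the four named atoms, and O11 lies outside it on a bond that changes. New at the end are an enol unit and a diene of four carbons, with the amino group on one end carbon and a methyl group on C8, the other end carbon.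

For the second reaction, in kcal/mol: 26.0 in electronic energy, 24.4 with zero-point energy, 24.1 as an enthalpy, 25.2 as a free energy (harmonic, 1 atm), 24.9 as a free energy (low modes after Grimme, 1 M).

With the ring closure and the carbon shift on one page, one or more of the bonds that form or break in the first reaction end at a hydrogen atom, in the second reaction none does; both start from one molecule and end as one; the two are paired because their electronic barriers lie within 5.0 kcal/mol, their heavy atoms within three, they share no molecule and are not of one class.

Look first at what the drawings share. Each reaction forms one new carbon-carbon bond, each holds a bond between carbon and oxygen that changes order, and each molecule carries an amino group. Now where they part. The first reaction ends with a three-membered ring in the product; the second ends open, with its ring of three atoms standing at the transition state alone. The first reaction is neutral at every atom as drawn, from start to end; the second starts with two formal charges on neighbouring atoms. In the first reaction the carbon-oxygen bond at the enol rises to a double bond; in the second the carbon-oxygen bond at the charged end drops to a single bond. An enol is where the first reaction starts and where the second ends.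

Moving the standard state from 1 atm to 1 M leaves both free-energy barriers as they are: in each reaction one species goes in and one saddle point comes out. Apart from the standard state, the last step moves the first reaction's barrier by -0.4 and the second's by -0.3 kcal/mol: the low modes' treatment after Grimme.

In electronic energy the two barriers lie within 1.0 kcal/mol of each other; in free energy (low modes after Grimme, 1 M) the second reaction's is the higher by 1.5 kcal/mol. Zero-point energy changes the first reaction's barrier less the second's by -1.1, the step to enthalpy by -0.1, the step to free energy by +0.2 and the last step by -0.1 kcal/mol: -1.1 kcal/mol in all, from -0.4 kcal/mol in electronic energy to -1.5 kcal/mol in free energy (low modes after Grimme, 1 M); a plus raises the first reaction's barrier against the second's. No other step moves the gap as far as zero-point energy does; among pairs of this kind (a hydrogen at the changing bonds in one reaction alone; both from one molecule to one) drawn as this one is, computed alike, in which one step leads at all, it is that step in 74 of every 100. Zero-point energy shifts the first reaction's barrier by -2.7 and the second reaction's by -1.6 kcal/mol; 1.1 kcal/mol lies between the two steps, and the lower one is the first reaction's.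

O4-H4 breaks in the enol end of the drawn reactant, the hydroxyl on C5, across the molecule from N2. In the calculation, the first reaction has eight modes above 2,500 cm-1 in the reactant and seven at the saddle point; the second has eleven and eleven; in both the first count equals the number of bonds to hydrogen atoms; in the first reaction one bond to hydrogen breaks, O4-H4, and one such mode is missing at the saddle point; in the second reaction none breaks and none is missing. Sorting the stretches of bonds to hydrogen from everything else, of the two zero-point steps the modes above 2,500 cm-1 give -4.9 in the first reaction and +0.1 kcal/mol in the second, 5.0 kcal/mol apart, the lower in the first reaction; all other modes together give +2.2 in the first and -1.7 kcal/mol in the second. For our two drawn rearrangements, as in 79 of 100 pairs of this kind, the reaction with a hydrogen among the atoms whose bonds form or break has the lower zero-point step; this share is counted over all pairs of the kind, and asks only which zero-point step is the lower. Stretches of bonds to hydrogen make up the modes above 2,500 cm-1; the first reaction's saddle point has one such stretch fewer than the reactant, that of the bond to hydrogen that breaks, and that stretch's zero-point energy comes off the barrier; the modes above 2,500 cm-1 put 5.0 kcal/mol between the two zero-point steps, and all other modes together take back 3.9 kcal/mol of it.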